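`C[C@@H:5](c1ccccc1)/[CH:3]=[CH:4]\[CH:9]=[CH2:1]>>C/[C:5](c1ccccc1)=[CH:3]\[CH:4]=[CH:9]/[CH3:1]`

`C[C@H:5](F)/[CH:3]=[CH:4]\[CH:9]=[CH2:1]>>C/[C:5](F)=[CH:3]\[CH:4]=[CH:9]/[CH3:1]`

One class holds both reactions shown: taken from left to right as drawn, either one is a [1,5]-sigmatropic hydrogen shift.

The phenyl member and the fluoro member share one chain of five labelled carbon atoms, C5, C3, C4, C9 and C1 in that order, and a methyl group on C5 on either side of the arrow. On the left-hand side of each reaction, C5 is a saturated carbon bearing the hydrogen H5, C3 and C4 are joined by a double bond, C9 and C1 by another, and C1 is a terminal methylene end. On the right-hand side of each, the former H5 stands on C1, which is now a methyl end, and C5 is an alkene carbon. The bond H5-C1 forms and the bond H5-C5 breaks. C5-C3 rises to a double bond, and C4-C9 rises to a double bond. C3-C4 drops to a single bond, and C9-C1 drops to a single bond. One group is changed from one member to the other: the phenyl member carries a phenyl ring on C5, joined through one ring carbon, and the fluoro member carries a fluorine atom on C5. On both sides of each reaction this group stands directly on C5, one of the atoms whose bonds change.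

The same structures, optimised at B3LYP-D3(BJ)/def2-SVP, are used for both kinds of energy, and the harmonic frequencies come from that level; a reaction energy is, for both members, the difference between the reactant and the product, each at its lowest located minimum, left-hand side subtracted from right-hand side; the level B3LYP-D3(BJ)/def2-SVP and the gas phase are common to the four reaction energies; reaction energies are ranked with their signs, the more negative being the lower, and not ranked at 1.0 kcal/mol or less apart; free energy is meant at 298.15 K, with each molecule as an ideal gas at 1 atm. For the reaction energy in electronic energy the calculation returns -7.4 kcal/mol for the phenyl member and -6.2 kcal/mol for the fluoro member: a difference of 1.2 kcal/mol, and the phenyl member lies lower. The phenyl member's reaction energy in free energy amounts to -7.7 kcal/mol, the fluoro member's to -6.8 kcal/mol: too close to call, the difference being 0.9 kcal/mol. The difference, the fluoro member's reaction energy less the phenyl member's, is what a formal exchange would cost or give: the fluoro member's reaction forwards together with the phenyl member's backwards. As the kind of energy changes, the phenyl member's reaction energy shifts by -0.3 kcal/mol, the fluoro member's by -0.6 kcal/mol: the difference goes from +1.2 kcal/mol to +0.9 kcal/mol, a change of 0.3 kcal/mol. From 105 reactions of this class 146 pairs were formed and counted: this change of the kind of energy shifts a reaction energy by 0.4 kcal/mol and the difference within a pair by 0.4 kcal/mol, median sizes; in eight pairs out of ten the difference changes by at most 0.8 kcal/mol; of 81 pairs with a lower member in electronic energy, that member is still the lower in free energy in 66, the other one in none, and the call is too close in 15; this pair is part of that count. If a further pair from the class is to be judged, estimate the difference in free energy by the one in electronic energy; eight times out of ten the two lie within 0.8 kcal/mol; the lower member stays the lower in 66 of 81 pairs that can be ranked; single reaction energies are shifted no more than differences in this class: 0.4 kcal/mol against 0.4 kcal/mol in the median; whether the harmonic treatment is right in itself, these counts do not say. For this pair the rule is off by 0.3 kcal/mol, a miss within the 0.8 kcal/mol that covers eight pairs in ten; and a ranking is possible in electronic energy (the phenyl member lower) but not in free energy.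

How often such an estimate holds was counted on some computed cases of the class; for further cases it may hold less often.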